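`CCC[NH2+:1][BH3-:8].COC[CH:7]=[O:4]`

Two bonds have to form, H1-O4 and H8-C7, and two have to break, H1-N1 and B8-H8, in `CCC[NH2+:1][BH3-:8].COC[CH:7]=[O:4]>>CCC[NH:1][BH2:8].COC[CH2:7][OH:4]`. As drawn, from left to right, this step is a transfer of two hydrogens from an amine borane to a carbonyl group.

On the left stand two molecules. In the amine borane, N1 carries the propyl chain, two hydrogens, one of them H1, and a positive formal charge; B8 is bonded to N1 and carries three hydrogens, one of them H8, and a negative formal charge. In the carbonyl partner, C7 is doubly bonded to O4, carries one hydrogen and is joined to the methoxymethyl group.

On the right both formal charges are gone. H1 has moved from N1 to O4, which is now a hydroxyl oxygen, and H8 has moved from B8 to C7, which now carries two hydrogens. C7-O4 drops to a single bond. N1 and B8 are still joined, with one hydrogen left on N1 and two on B8. Each travelling hydrogen has one bond to lose and one bond to gain, on two different pairs of atoms.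

Following these four bonds takes energies and bond orders. Unless the sentence names something else, read every energy as electronic energy at B3LYP-D3(BJ)/def2-SVP in the gas phase and every barrier as measured from the complex of the two partners. Bond orders are Wiberg bond orders in the IAO basis.

Where on the path does the transition state lie? The transition state lies at 40% of the stretch of the path in which the bonds change. The path runs in one stage.

How far have the bond changes come by then? Judged by how far the bond changes have come at the transition state, 38% on average (under 40% early, over 60% late), the transition state is early; the per cent of the stretch says where it lies on the way, which is another measure.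

Where do the two travelling hydrogens stand at that point, with H1 between N1 and O4 and H8 between B8 and C7? The point at 40% of the stretch of the path in which the bonds change has an electronic energy at B3LYP-D3(BJ)/def2-SVP in the gas phase of 10.7 kcal/mol above the complex of the two partners, with 1.37 Å for H1-O4 (bond order 0.28), 1.38 Å for H8-C7 (0.43), 1.14 Å for H1-N1 (0.60), 1.38 Å for B8-H8 (0.51).

How high is the barrier for this step? The climb comes out as a 10.7 kcal/mol barrier above the complex of the two partners, in electronic energy at B3LYP-D3(BJ)/def2-SVP in the gas phase. Beside it stands a 15.4 kcal/mol barrier above the complex of the two partners, in electronic energy at ωB97M-V/def2-TZVP//B3LYP-D3(BJ)/def2-SVP in the gas phase.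

Beyond the transition state the same atoms are the ones to watch: O4 and C7 taking up H1 and H8, N1 and B8 giving them up. Where do H1 and H8 stand toward the far end of that stretch? The point at 97% of the stretch of the path in which the bonds change has an electronic energy at B3LYP-D3(BJ)/def2-SVP in the gas phase of 10.5 kcal/mol below the complex of the two partners, with 0.97 Å for H1-O4 (bond order 0.80), 1.11 Å for H8-C7 (0.90), 1.88 Å for H1-N1 (0.08), 2.06 Å for B8-H8 (0.05). The path goes on beyond the point at 97% of that stretch: the energy there is still 5.0 kcal/mol above the minimum at the product end of the path. The calculation gives a reaction energy that comes to -15.5 kcal/mol between the minima at the two ends of the path, in electronic energy at B3LYP-D3(BJ)/def2-SVP in the gas phase.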